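Let us put the fork on the board. We start from a four-membered ring ketone, `O=[N+]([O-])c1ccc([C:2]2=[CH:3][C:4](=O)[C@H:6]2F)cc1`. The ring runs through C2, C3, C4 and C6. C2 carries the nitrophenyl group and is joined to C3 by the ring's double bond, C4 is the carbonyl carbon, and C6 bears one hydrogen and one fluorine. The second path is drawn from `O=[N+]([O-])c1ccc([C:2]2=[CH:3][C:4](=O)[C@@H:6]2F)cc1`, the same ring with the opposite sense at C6. The two drawings are mirror images, and either enantiomer can take either path.

Now we write out each reaction. The Z-alkene path is drawn as `O=[N+]([O-])c1ccc([C:2]2=[CH:3][C:4](=O)[C@H:6]2F)cc1>>O=[N+]([O-])c1ccc(/[C:2]([CH:3]=[C:4]=O)=[CH:6]\F)cc1`, and the E-alkene path is drawn as `O=[N+]([O-])c1ccc([C:2]2=[CH:3][C:4](=O)[C@@H:6]2F)cc1>>O=[N+]([O-])c1ccc(/[C:2]([CH:3]=[C:4]=O)=[CH:6]/F)cc1`. On both, one ring bond breaks: C4-C6 breaks and the ring opens. C4-C3 rises to a double bond, C2-C6 rises to a double bond, and C3-C2 drops to a single bond.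

Let us walk round the atoms with a finger. C4 keeps its oxygen and ends with two double bonds, one to oxygen and one to C3, and that is the ketene unit. C3 keeps its hydrogen. C2 keeps the nitrophenyl group and now holds the ketene arm as well. C6 keeps fluorine and hydrogen, and among the old ring atoms it stays bonded to C2 alone.

The two paths part at the shape of the new double bond. In the Z-alkene, fluorine shares a side of C2-C6 with the nitrophenyl group. In the E-alkene, fluorine shares a side of C2-C6 with the ketene arm. We have one set of drawn bond changes under two names.

Three questions go on the board. Where does each product stand against its reactant? How high is each transition state? And what do we find at C4 and C6, the two atoms of the breaking bond, at the top of each path?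

One convention serves for all the energies we write up: barriers are counted from the reactant at its lowest located minimum; unless something else is named they are given in electronic energy, in the gas phase, at ωB97M-V/def2-TZVP//B3LYP-D3(BJ)/def2-SVP.

We take the products to begin with. The Z-alkene path has a reaction energy of 1.1 kcal/mol in electronic energy between the reactant and the product, each at its lowest located minimum at ωB97M-V/def2-TZVP//B3LYP-D3(BJ)/def2-SVP in the gas phase on the Z-alkene path. The E-alkene path has a reaction energy of -1.2 kcal/mol in electronic energy between the reactant and the product, each at its lowest located minimum at ωB97M-V/def2-TZVP//B3LYP-D3(BJ)/def2-SVP in the gas phase on the E-alkene path.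

Next comes the height of each transition state, and we set both paths on one line: from the Z-alkene path to the E-alkene path the barrier in electronic energy above the reactant at its lowest located minimum at ωB97M-V/def2-TZVP//B3LYP-D3(BJ)/def2-SVP in the gas phase goes up by 11.1 kcal/mol, from 25.7 kcal/mol to 36.8 kcal/mol. In the calculation, the Z-alkene path is favoured over the E-alkene path, of the paths computed.

That leaves the structures at the top, and we fix our terms for them: the charges are IAO charges and the bond orders are of Wiberg's kind, in the IAO basis, at B3LYP-D3(BJ)/def2-SVP. Where does each saddle point stand on the way from ring to ketene? In the optimised structures, the transition state is central in both paths. And the atoms of the breaking bond? Here the two paths are about the same in the charge on C4 and the charge on C6, all at the transition state.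

We take one last look at the two saddle points: the barrier in electronic energy above the reactant at its lowest located minimum at B3LYP-D3(BJ)/def2-SVP in the gas phase on the E-alkene path, 33.8 kcal/mol, is higher than that on the Z-alkene path, 22.0 kcal/mol.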